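`c1ccc([C:9]#[N+:2][S-:6])cc1.[CH:3]#[CH:8]`

Which bonds have to be made and broken among C9, N2, S6, C3 and C8 can be read from the drawing: `c1ccc([C:9]#[N+:2][S-:6])cc1.[CH:3]#[CH:8]>>c1ccc(-[c:9]2[n:2][s:6][cH:8][cH:3]2)cc1`. The step drawn here, read from left to right, is a 1,3-dipolar cycloaddition of a nitrile sulfide to an alkyne. Two bonds form, C9-C3 and S6-C8, and each joins one end of the left-hand molecule to one end of its partner. The left-hand molecule, `[S-:6][N+:2]#[C:9]c1ccccc1`, is a chain of three atoms on a benzene ring: C9 carries the phenyl group and is triple-bonded to N2, and N2 is bonded to S6. As drawn, N2 bears the positive formal charge and S6 the negative one. The partner, `[CH:3]#[CH:8]`, is acetylene: C3 and C8 are joined by a triple bond, and each carries one hydrogen. On the product side, `c1ccc(-[c:9]2[cH:3][cH:8][s:6][n:2]2)cc1`, these five atoms make up one five-membered ring, with C9 bonded to C3, C3 to C8, C8 to S6, S6 to N2 and N2 to C9. No formal charge is left in the drawing. C9-N2 and C3-C8 are triple bonds on the left-hand side of the drawing and ring bonds on the right-hand side. The energies are electronic, in the gas phase; a reaction energy is the difference between the separate, relaxed molecules of the two sides; the geometries come from B3LYP-D3(BJ)/def2-SVP and stay the same at both levels. The reaction energy of this step is -76.2 kcal/mol at B3LYP/def2-SVP, -82.3 kcal/mol at B3LYP-D3(BJ)/def2-SVP: a shift of -6.1 kcal/mol. Within the class, over 396 counted steps, the same change of level shifts the reaction energy by -8.8 kcal/mol in the median, by -10.6 kcal/mol to -7.0 kcal/mol in eight of ten; among those counted, this step lies over that span. With a further step of this class in hand, its reaction energy at B3LYP/def2-SVP less 8.8 kcal/mol stands for the one at B3LYP-D3(BJ)/def2-SVP, with a margin of 1.8 kcal/mol, that span's farthest reach from its median; it is the shift's spread that the margin measures: how near either level comes to the true value is another matter. For this step the rule yields -76.2 kcal/mol less 8.8 kcal/mol, that is -85.0 kcal/mol; at B3LYP-D3(BJ)/def2-SVP the calculation gives -82.3 kcal/mol, a gap of 2.7 kcal/mol, outside the margin.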